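`C[S@@:2](=[O:3])[CH2:8][CH2:9]C=O>>C[S:2][OH:3].O=C[CH:9]=[CH2:8]`

`C[S@:2](=[O:3])[CH2:8][CH2:9]c1ccccn1>>C[S:2][OH:3].c1ccc([CH:9]=[CH2:8])nc1`

One class holds both reactions shown: taken from left to right as drawn, either one is a sulfoxide syn elimination.

The single change between the two structures is the group on C9: the formyl member carries a formyl group there, and the 2-pyridyl member carries a 2-pyridyl group, a six-membered ring joined to C9 through the ring carbon next to the ring nitrogen. The left-hand side of each reaction holds one molecule, a sulfoxide. In it, S2 bears a methyl group, O3 and C8; the methylene carbon C8 is bonded to C9, and C9 bears H9. The right-hand side holds two molecules. In one, S2 bears the methyl group and O3, and O3 bears the former H9. The other is an alkene whose double bond joins C9 and C8. The bond changes are alike in both members. H9-O3 is a new bond, and C9-C8 rises to a double bond. H9-C9 and C8-S2 are lost. The sulfur-oxygen bond is drawn double on the left-hand side and single on the right-hand side. The varied group remains bonded to C9 on both sides, so it sits on an atom whose bonds change, one atom removed from C8. On the right-hand side, it is a substituent on the alkene.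

Neither the kind of energy nor the medium changes: each number is an electronic reaction energy in the gas phase; the four numbers rest on the structures optimised at B3LYP-D3(BJ)/def2-SVP; which member has the lower, that is the more negative, reaction energy is said only for differences above 1.0 kcal/mol; both reaction energies are defined alike: the difference between the separate, relaxed molecules of the two sides, with the left-hand side subtracted.

At B3LYP-D3(BJ)/def2-SVP the reaction energy of the formyl member is 11.4 kcal/mol and that of the 2-pyridyl member 11.0 kcal/mol: too close to call, the difference being 0.4 kcal/mol.

The formyl member has a reaction energy of 17.4 kcal/mol at ωB97M-V/def2-TZVP, the 2-pyridyl member one of 18.7 kcal/mol; the difference comes to 1.3 kcal/mol, and the lower value belongs to the formyl member.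

The difference, the 2-pyridyl member's reaction energy less the formyl member's, is itself a reaction energy: that of a formal exchange, the 2-pyridyl member's reaction run forwards and the formyl member's run backwards.

As the level changes, the formyl member's reaction energy shifts by +6.0 kcal/mol, the 2-pyridyl member's by +7.7 kcal/mol; the difference between the two changes by 1.7 kcal/mol, from -0.4 kcal/mol to +1.3 kcal/mol.

From 74 reactions of this class 79 pairs were formed and counted: this change of level shifts a reaction energy by 6.1 kcal/mol and the difference within a pair by 1.0 kcal/mol, median sizes; in eight pairs out of ten the difference changes by at most 1.6 kcal/mol; 46 pairs can be ranked at B3LYP-D3(BJ)/def2-SVP, and at ωB97M-V/def2-TZVP the ranking is unchanged in 36, reversed in none and lost, as too close, in 10; this pair was itself counted for the class.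

For a pair of the class that was not counted, take the difference at ωB97M-V/def2-TZVP to be its value at B3LYP-D3(BJ)/def2-SVP: within 1.6 kcal/mol of that value eight times out of ten; in 36 of the 46 ranked pairs the lower member stays the same; a difference changes by 1.0 kcal/mol in the median, a reaction energy on its own shifts by 6.1 kcal/mol: at least twice as much; the accuracy of either level is not what these counts test.

Carried over unchanged, this pair's difference would be off by 1.7 kcal/mol, outside the 1.6 kcal/mol allowed; the call is too close at B3LYP-D3(BJ)/def2-SVP; at ωB97M-V/def2-TZVP the lower reaction energy belongs to the formyl member.

How often such an estimate holds was counted on some computed cases of the class; for further cases it may hold less often.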